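`CO[C:7](=[CH2:6])[O:4][CH2:3]/[CH:2]=[CH:5]/F>>CO[C:7]([CH2:6][C@@H:5](F)[CH:2]=[CH2:3])=[O:4]`

`CO[C:7](=[CH2:6])[O:4][CH2:3]/[CH:2]=[CH:5]/C1OCCO1>>CO[C:7]([CH2:6][C@@H:5](C1OCCO1)[CH:2]=[CH2:3])=[O:4]`

Taken from left to right as drawn, the one reaction is a Claisen-type [3,3]-sigmatropic rearrangement of an allyl vinyl or allyl aryl ether, sulfide or amine and so is the other.

The single change between the two structures is the group on C5: a fluorine atom in the fluoro member, and in the 1,3-dioxolan-2-yl member a five-membered ring joined through the carbon between its two oxygens. On the left-hand side of each reaction stands one molecule whose reacting part is an open chain. C7 bears a methoxy group, O4 and, by a double bond, the methylene end C6; O4 links C7 to the chain C3, C2, C5, in which C2-C5 is a double bond. On the right-hand side stands one methyl ester: C7 is its carbonyl carbon, C6 joins C7 to C5, and C5 bears a vinyl group made up of C2 and C3. For both members, the right-hand side has the new bond C6-C5, and O4-C3 is lost. C7-O4 rises to a double bond, as does C3-C2. C6-C7 drops to a single bond, as does C2-C5. The changed group sits directly on C5, an atom whose bonds change: on the left-hand side at the end of the double bond C2-C5, on the right-hand side on the carbon of the new bond C6-C5, next to the vinyl group.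

Either member's reaction energy is a difference between the reactant and the product, each at its lowest located minimum: right-hand side less left-hand side; lower means further towards the negative; at 1.0 kcal/mol or less apart, two reaction energies are too close to call; structures are not part of the comparison: reactants and products are those optimised at B3LYP-D3(BJ)/def2-SVP for both levels; what is compared throughout is the electronic reaction energy in the gas phase.

At B3LYP-D3(BJ)/def2-SVP, -36.0 kcal/mol is computed as the reaction energy of the fluoro member, -38.0 kcal/mol as that of the 1,3-dioxolan-2-yl member; the difference comes to 2.0 kcal/mol, and the lower value belongs to the 1,3-dioxolan-2-yl member.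

Taken at ωB97M-V/def2-TZVP, the reaction energy is -37.2 kcal/mol in the fluoro member's case and -37.7 kcal/mol in the 1,3-dioxolan-2-yl member's; neither is named as the lower, since 0.5 kcal/mol is too close to call.

Run the 1,3-dioxolan-2-yl member's reaction forwards and the fluoro member's backwards, on paper: the energy of that exchange is the 1,3-dioxolan-2-yl member's reaction energy less the fluoro member's.

Between B3LYP-D3(BJ)/def2-SVP and ωB97M-V/def2-TZVP the shifts in reaction energy are -1.2 kcal/mol for the fluoro member, +0.3 kcal/mol for the 1,3-dioxolan-2-yl member: the difference goes from -2.0 kcal/mol to -0.5 kcal/mol, a change of 1.5 kcal/mol.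

Within the class (1,459 counted pairs from 1,490 reactions), this change of level shifts a reaction energy by 1.1 kcal/mol and the difference within a pair by 0.7 kcal/mol, median sizes; in eight pairs out of ten the difference changes by at most 1.5 kcal/mol; for the 1,071 pairs that can be ranked at B3LYP-D3(BJ)/def2-SVP, the ranking at ωB97M-V/def2-TZVP is the same in 929, reversed in 1 and too close to call in 141; that count includes this pair.

On a further pair from this class, estimate the difference at ωB97M-V/def2-TZVP by the one at B3LYP-D3(BJ)/def2-SVP; eight times out of ten the two lie within 1.5 kcal/mol; in 929 of the 1,071 ranked pairs the lower member stays the same; single reaction energies are shifted more, but less than twice as much: 1.1 kcal/mol against 0.7 kcal/mol in the median; the accuracy of either level is not what these counts test.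

This pair: a change of 1.5 kcal/mol in the difference, within the 1.5 kcal/mol that covers eight pairs in ten; the 1,3-dioxolan-2-yl member lies lower at B3LYP-D3(BJ)/def2-SVP, while at ωB97M-V/def2-TZVP no lower member can be named.

How often such an estimate holds was counted on some computed cases of the class; for further cases it may hold less often.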